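Start with the frontier orbitals of the two molecules in `Cl[C:1]#[N+:2][O-:3].FC(F)(F)[N:4]=[CH2:7]>>FC(F)(F)[N:4]1[C:1](Cl)=[N:2][O:3][CH2:7]1`. Here partner A is `[O-:3][N+:2]#[C:1]Cl`, which bears C1, N2 and O3, and partner B is `[CH2:7]=[N:4]C(F)(F)F`, which bears N4 and C7. Partner A has the HOMO of partner A at -7.2 eV at B3LYP-D3(BJ)/def2-SVP and the LUMO of partner A at -0.3 eV at B3LYP-D3(BJ)/def2-SVP. Partner B has the HOMO of partner B at -8.4 eV at B3LYP-D3(BJ)/def2-SVP and the LUMO of partner B at -1.7 eV at B3LYP-D3(BJ)/def2-SVP. Which pairing of a filled orbital on one partner with an empty orbital on the other lies closer in energy? The gap from the HOMO of partner A to the LUMO of partner B at B3LYP-D3(BJ)/def2-SVP, 5.5 eV, is smaller than the gap from the HOMO of partner B to the LUMO of partner A at B3LYP-D3(BJ)/def2-SVP, 8.0 eV.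

As drawn, from left to right, this step is a 1,3-dipolar cycloaddition of a nitrile oxide to an imine.

Partner A is a chain of C1, N2 and O3, with a formal positive charge on N2, a formal negative charge on O3 and chlorine on C1. Partner B has a double bond between N4 and C7; the trifluoromethyl group stands on N4, and C7 is a methylene end. Two bonds must form, C1-N4 and O3-C7. N4-C7 drops to a single bond. C1-N2 is drawn triple on the left and double on the right. The product as drawn holds a five-membered ring.

How far has each new bond come at the transition state? Which partner gives electrons there, what does it cost to bend each partner into shape, how high is the barrier, and where does the step end?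

The optimised transition state has lengths of 2.15 Å for C1-N4 and 2.20 Å for O3-C7 at the transition state. For comparison, there is C1-N4 measuring 1.41 Å at the product end of the path and O3-C7 measuring 1.43 Å. The charges are IAO charges and the bond orders are of Wiberg's kind, in the IAO basis, at B3LYP-D3(BJ)/def2-SVP. The new bonds stand at a bond order of 0.26 for C1-N4 at the transition state and a bond order of 0.26 for O3-C7. Of the bonds already present, the calculation has a bond order of 2.08 for C1-N2 and a bond order of 1.65 for N4-C7. On average the two forming bonds stand at 25% of their change in bond order, and O3-C7 and C1-N4 are about equally far along at the transition state. This is an early transition state, and the path runs in one stage.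

As for the electrons, partner A has given up 0.03 e of charge at the transition state, and partner B has taken up 0.03 e of charge at the transition state.

Now the energies: barriers are counted from the separated molecules; unless something else is named they are given in electronic energy with zero-point energy, in the gas phase, at B3LYP-D3(BJ)/def2-TZVP//B3LYP-D3(BJ)/def2-SVP. Bending the partners into shape has a price: the electronic distortion energy of partner B at B3LYP-D3(BJ)/def2-SVP in the gas phase, 3.5 kcal/mol, is smaller than that of partner A, 15.8 kcal/mol. Against that stands an electronic interaction energy of -15.6 kcal/mol between the two distorted partners at the transition state at B3LYP-D3(BJ)/def2-SVP in the gas phase.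

How high is the climb? The calculation gives a 7.2 kcal/mol barrier in electronic energy with zero-point energy above the separated molecules at B3LYP-D3(BJ)/def2-TZVP//B3LYP-D3(BJ)/def2-SVP in the gas phase. The step ends at a -36.8 kcal/mol reaction energy in electronic energy with zero-point energy between the separate, relaxed molecules of the two sides at B3LYP-D3(BJ)/def2-TZVP//B3LYP-D3(BJ)/def2-SVP in the gas phase. B3LYP-D3(BJ)/def2-TZVP puts this step's reaction energy too high: on the same geometries ωB97M-V/def2-TZVP gives -47.4 kcal/mol with zero-point energy.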